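Notes on one proton step, for later. The forecaster saw the drawn structures and the list of bonds that change, and had no computed number of any kind: no energy and no distance. The reaction as drawn: `C(C[NH2+:3][C@:11](OC)([C@@H]1NC(=O)NS(=O)(=O)C1)[O-:8])C.[nH:2]1[c:7](=[O:1])cccc1>>C1(=O)NS(=O)(=O)C[C@@H](N1)[C@@:11](OC)([NH:3]CCC)[OH:8].[n:2]1cccc[c:7]1[OH:1]`.

The change drawn is a proton relay via 2-pyridone that turns a zwitterionic tetrahedral adduct into the neutral form.

Reading the drawing first. In the substrate C11 carries O8 with a formal negative charge, N3 with a formal positive charge, a methoxy group and a ring. In the pyridone, O1 is double bonded to C7. On the reactant side H2 sits on N2 and H3 sits on N3. On the product side the former H2 sits on O8 and the former H3 sits on O1, and both molecules are neutral. O8-H2 and H3-O1 form, while N3-H3 and N2-H2 break.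

The forecaster reasoned that an adduct with separated charges would be very high in energy in the gas phase. It reasoned that collapsing those charges should give a large driving force. The forecaster concluded that the barrier should be little more than the shallow well holding the reactant. The forecaster judged O8 to be the strongest base on either partner. It pictured H2 in the transition state as pulled toward O8 but not fully transferred. The forecaster expected H3 to remain attached to N3 at the transition state, with that bond only modestly stretched. It reasoned that this bond would wait for O1 to become more basic as the pyridone gave up H2.

Now the calculation.

Geometries and energies rest on OrbMol v2, which is a neural network potential.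

For these notes, the zero is the starting minimum, with gas-phase electronic energy; at the reactant end the molecules form a single complex.

What does the energy balance look like? For the step as drawn, the calculation gives a reaction energy of -3.2 kcal/mol between the minima at either end, with the products together as one complex. At this level, and between these complexes, the driving force is smaller than the forecaster expected.

And how high is the saddle point? This step has a 5.0 kcal/mol barrier. The blind forecast of 2.5 kcal/mol for the barrier proved 2.5 kcal/mol too low. Just one starting arrangement and conformer of the partners was followed.

Next, the bonds at the saddle point. GFN2-xTB provided the bond orders, of Wiberg's kind.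

The two bonds to H2 show an O8-H2 bond order of 0.50 at the transition state and an N2-H2 bond order of 0.36. The two bonds to H3 show an H3-O1 bond order of 0.28 and an N3-H3 bond order of 0.60. Two bonds between heavy atoms also carry numbers here, with a C11-O8 bond order of 1.13 and an O1-C7 bond order of 1.30.

Then the distances, taking the pyridone side to begin with. The reactant has N2-H2 of length 1.05 Å at the path's start, and the saddle point has N2-H2 at 1.34 Å in the transition structure. For the partner bond on O1, the saddle point has H3-O1 at 1.37 Å in the transition structure, and the product has an H3-O1 separation of 0.99 Å at the end of the path.

Now the bond on O8. The product has an O8-H2 distance of 1.00 Å at the product end of the path, and the saddle point has an O8-H2 length of 1.15 Å at the transition state. The forecast of 1.20 Å for O8-H2 came out 0.05 Å too long.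

Last, the bond on N3. The reactant has N3-H3 at 1.05 Å at the path's reactant end, and the saddle point has N3-H3 of length 1.15 Å at the saddle point. The forecast of 1.12 Å for N3-H3 came out 0.03 Å too short. The potential stands in for ωB97M-V in def2-TZVPD. The energy of the saddle point was lowered by three tenths of a kcal/mol, a correction fitted to DFT on similar steps. Electronic energies hold no zero-point energy, while a hydrogen moves in this step. A hydrogen bond that is not drawn joins a hydrogen on nitrogen of the substrate to O1 at the start and at the saddle point.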